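Student: When `O=C(O)O` adds across the double bond of `C=CN`, where along the path does the top sit, and how high is it?

Start with what the drawings show. In `O[C:6](O)=[O:9]` the carbon C6 carries two hydroxyl groups and is joined to O9 by a double bond. In `N[CH:2]=[CH2:3]` the carbon C2 bears the amino group and C3 is the methylene end of the double bond. In the product `N[CH:2]1[C:6](O)(O)[O:9][CH2:3]1` the four labelled atoms make up a four-membered ring. C6-C2 forms and O9-C3 forms. C2-C3 drops to a single bond, and C6-O9 drops to a single bond. No bond is broken outright. At the transition state the reacting atoms form a ring of four atoms.

A forecaster who saw only these structures reasoned as follows. The forecaster thought the pairing of the atoms a poor one, since the amino nitrogen should push electron density toward C3 while C6 has to bond to C2. It reasoned that positive character on the methylene end would find no support, so the two new bonds should grow in a single continuous stage with no charge-separated stop on the way. The forecaster judged the carbonyl carbon a weak electrophile, because its two hydroxyl groups should feed lone-pair density into it. The forecaster expected a four-centre closure of this sort to be demanding, so its barrier estimate would lie above that of an ordinary nucleophilic addition. It expected C6-C2 to change before O9-C3, since the carbon-carbon interaction should be the stronger pull and the amino group on C2 could assist. With both bonds partly made at the top, the transition state should be central.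

Now walk the path. Two conventions come in here: barriers are counted from the complex of the two partners; unless something else is named they are given in electronic energy, in the gas phase, at B3LYP-D3(BJ)/def2-SVP. Also, by bond order is meant the Wiberg bond order in the IAO basis.

Look at the molecule just past the top, at the two closing contacts of the ring: 52% into the stretch of the path in which the bonds change, the electronic energy at B3LYP-D3(BJ)/def2-SVP in the gas phase stands at 80.4 kcal/mol above the complex of the two partners; C6-C2 is 1.84 Å long (bond order 0.60), O9-C3 is 1.94 Å long (0.52). As for the location of the top itself, the transition state comes at 40% of the stretch of the path in which the bonds change. The blind forecast that the transition state would be central holds: judged by how far the bond changes have come, the transition state is central.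

Next, look at the same two contacts close to the product end, where the ring is all but closed. There, 94% into the stretch of the path in which the bonds change, the electronic energy at B3LYP-D3(BJ)/def2-SVP in the gas phase stands at 48.9 kcal/mol above the complex of the two partners; C6-C2 is 1.62 Å long (bond order 0.85), O9-C3 is 1.65 Å long (0.86). On the way the bond changes are spread along the path: the blind forecast that the path would run in one stage holds: along the path the bonds change in one stage.

What about the sequence of the two new bonds? In the calculation C6-C2 reaches half of its change at 41% of the stretch of the path in which the bonds change, and O9-C3 reaches half of its change at 49% of that stretch. Regarding that sequence, the blind forecast that C6-C2 would change before O9-C3 along the path has the numbers leaning in its favour: they put C6-C2 ahead, though not by enough on every measure for a firm call.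

That leaves the height. The path's own summit corresponds to a barrier in electronic energy above the complex of the two partners at B3LYP-D3(BJ)/def2-SVP in the gas phase that comes to 83.8 kcal/mol. A single-point energy on the same geometries yields a barrier in electronic energy above the complex of the two partners at ωB97M-V/def2-TZVP//B3LYP-D3(BJ)/def2-SVP in the gas phase that comes to 78.9 kcal/mol. For the height of the climb, the blind forecast of 44.0 kcal/mol for the barrier in electronic energy above the complex of the two partners at B3LYP-D3(BJ)/def2-SVP in the gas phase lies 39.8 kcal/mol under the calculated value.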